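In `C[C:2](C)=[S+:9][O-:4].CCOC[C:3]#[CH:7]>>CCOC[C:3]1=[CH:7][C:2](C)(C)[S:9][O:4]1`, two new bonds have to be made, C2-C7 and O4-C3. C2 bears two methyl groups, S9 carries the formal positive charge and O4 the formal negative one. C3 bears the ethoxymethyl group and C7 a hydrogen. C2-S9 drops to a single bond, and C7-C3 is drawn as a triple bond on the left and a double bond on the right. The step drawn here, read from left to right, is a 1,3-dipolar cycloaddition of a sulfine (a thiocarbonyl oxide) to an alkyne.

How high is the barrier of this one saddle point? From which starting point is it counted, and by how much does the figure move when the level of theory or the medium is changed?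

Unless something else is named, barriers are counted from the separated molecules and given in electronic energy, in the gas phase, at ωB97M-V/def2-TZVP//B3LYP-D3(BJ)/def2-SVP. On that convention the calculation has a barrier of 23.2 kcal/mol at ωB97M-V/def2-TZVP//B3LYP-D3(BJ)/def2-SVP in the gas phase, in electronic energy, above the separated molecules.

The two partners also meet in a complex at the reactant end of the path, and that minimum is a starting point of its own. Taken from there, the same saddle point stands at a barrier of 26.8 kcal/mol at ωB97M-V/def2-TZVP//B3LYP-D3(BJ)/def2-SVP in the gas phase, in electronic energy, above the complex of the two partners. For the level on which the structures were optimised, counted from the complex of the two partners the barrier in electronic energy at B3LYP-D3(BJ)/def2-SVP in the gas phase is 6.9 kcal/mol higher than counted from the separated molecules. Keep basis-set superposition in mind: with a double-zeta basis, partners that sit close use each other's basis functions, so the complex and the saddle point both come out a few kcal/mol too low relative to the separated molecules.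

The next question concerns the method alone: what becomes of the figure when the structures stay as they are and only the energy evaluation is exchanged? In the calculation, one set of structures, the saddle point and the minima on both sides as optimised at B3LYP-D3(BJ)/def2-SVP, gives a barrier in electronic energy above the separated molecules in the gas phase of 13.1 kcal/mol at B3LYP-D3(BJ)/def2-SVP, 18.2 kcal/mol at M06-2X/6-311+G(d,p), 23.8 kcal/mol at M06-2X/def2-TZVP, 20.4 kcal/mol at ωB97X-D/6-311+G(d,p) and 23.2 kcal/mol at ωB97M-V/def2-TZVP. Taking the methods in turn, set against B3LYP-D3(BJ)/def2-SVP, M06-2X/6-311+G(d,p)//B3LYP-D3(BJ)/def2-SVP raises the barrier, counted from the separated molecules, by 5.1 kcal/mol; both barriers are in electronic energy in the gas phase. In the same comparison, set against B3LYP-D3(BJ)/def2-SVP, M06-2X/def2-TZVP//B3LYP-D3(BJ)/def2-SVP raises the barrier, counted from the separated molecules, by 10.7 kcal/mol; both barriers are in electronic energy in the gas phase. Likewise, set against B3LYP-D3(BJ)/def2-SVP, ωB97X-D/6-311+G(d,p)//B3LYP-D3(BJ)/def2-SVP raises the barrier, counted from the separated molecules, by 7.3 kcal/mol; both barriers are in electronic energy in the gas phase.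

A continuum medium is the last thing varied. The barrier, counted from the separated molecules, rises by 1.7 kcal/mol on the way from the gas phase into a conductor-like polarizable continuum model of toluene, at B3LYP-D3(BJ)/def2-SVP, in electronic energy. Beside that, the barrier, counted from the separated molecules, rises by 1.6 kcal/mol on the way from the gas phase into the SMD (solvation model based on density) continuum model of toluene, at B3LYP-D3(BJ)/def2-SVP, in electronic energy. The other solvent enters in the same two ways. The barrier, counted from the separated molecules, rises by 3.1 kcal/mol on the way from the gas phase into a conductor-like polarizable continuum model of acetonitrile, at B3LYP-D3(BJ)/def2-SVP, in electronic energy. Beside that, the barrier, counted from the separated molecules, rises by 2.5 kcal/mol on the way from the gas phase into the SMD (solvation model based on density) continuum model of acetonitrile, at B3LYP-D3(BJ)/def2-SVP, in electronic energy.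

The path ends at `CCOC[C:3]1=[CH:7][C:2](C)(C)[S:9][O:4]1`, a five-membered ring of C2, S9, O4, C3 and C7. The calculation reports a -53.5 kcal/mol reaction energy at B3LYP-D3(BJ)/def2-SVP in the gas phase, in electronic energy, between the minima at the two ends of the path. The step has a -44.9 kcal/mol reaction energy at ωB97M-V/def2-TZVP//B3LYP-D3(BJ)/def2-SVP in the gas phase, in electronic energy, between the minima at the two ends of the path.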